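`CS[C:1]1=[CH:7][C@@H:3]2[O:11][C:2](=O)[C@@:10]1(Cl)[CH:9]=[CH:6]2>>O=[C:2]=[O:11].CS[c:1]1[c:10](Cl)[cH:9][cH:6][cH:3][cH:7]1`

`CC(C)(C)[C:1]1=[CH:7][C@@H:3]2[O:11][C:2](=O)[C@@:10]1(Cl)[CH:9]=[CH:6]2>>O=[C:2]=[O:11].CC(C)(C)[c:1]1[c:10](Cl)[cH:9][cH:6][cH:3][cH:7]1`

The two reactions drawn here belong to one class: read from left to right, each is a retro-Diels-Alder loss of carbon dioxide from the bicyclic adduct of a 2-pyrone and an alkyne.

The single change between the two structures: C1 carries a methylthio group in the methylthio member and a tert-butyl group in the tert-butyl member. The rest of the drawing is identical, so one account serves for both.

Each reactant is a bicycle with two bridgehead carbons, C10 and C3. C10 bears the chlorine and C3 bears a hydrogen. Three bridges link them: the alkene C1=C7, with C1 on C10 and C7 on C3; the alkene C9=C6, with C9 on C10 and C6 on C3; and the ester bridge, with carbonyl carbon C2 on C10 and ring oxygen O11 on C3.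

Two bonds break as drawn, C10-C2 and C3-O11, and no bond forms between atoms that were previously apart. O11-C2 rises to a double bond.

C1 belongs to neither broken bond. Its group sits on the atom directly next to C10, and C7 stands between C1 and C3.

The products are carbon dioxide, made up of C2 and its two oxygens, and a benzene ring of C1, C7, C3, C6, C9 and C10, with chlorine on C10 and the varied group on neighbouring C1.

One set of geometries, from the gas phase, serves both media; the two barriers have the same kind of zero: the reactant at its lowest located minimum; no lower barrier is named where the two lie within 1.0 kcal/mol; the barriers are given in electronic energy, all of them at B3LYP-D3(BJ)/def2-SVP.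

In the gas phase one finds a barrier of 12.6 kcal/mol for the methylthio member and of 13.6 kcal/mol for the tert-butyl member; at 1.0 kcal/mol apart the two are too close to call.

The methylthio member comes to a barrier of 11.8 kcal/mol in a conductor-like polarizable continuum model of toluene, the tert-butyl member to one of 13.2 kcal/mol; between the two lies a gap of 1.4 kcal/mol, the methylthio member being the lower.

Between the gas phase and the conductor-like model of toluene the two barriers move by -0.8 kcal/mol (the methylthio member) and -0.4 kcal/mol (the tert-butyl member); the gap, the tert-butyl member's barrier less the methylthio member's, goes from +1.0 kcal/mol to +1.4 kcal/mol: a move of 0.4 kcal/mol.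

Over 329 counted pairs, made of 247 reactions of this class, the sizes of the moves have these medians: 0.5 kcal/mol for a barrier, 0.2 kcal/mol for a gap; for eight of ten gaps the move is 0.4 kcal/mol or less; 129 of the pairs have a gap that is called in the gas phase: in the conductor-like model of toluene the order is kept in 115 of these, turned round in none and too close to call in 14; this pair is among those counted.

Where a further pair of the class comes in, what the gap is in the gas phase serves as the estimate in the conductor-like model of toluene, and eight of ten stay within 0.4 kcal/mol of that; against a gap's 0.2 kcal/mol, a barrier's own median move is 0.5 kcal/mol: twice as much or more; how true the continuum model is lies outside these numbers.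

For this pair the gap's move is 0.4 kcal/mol: within the 0.4 kcal/mol that covers eight cases of ten; too close to call in the gas phase, the pair's order is called in the conductor-like model of toluene: the methylthio member has the lower barrier.

How often such an estimate holds was counted on some computed cases of the class; for further cases it may hold less often.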